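Four groups sit on the carbon-carbon double bond of the reactant in `C/[C:2]([C:1]#N)=[C:9](\O)[O:3]N>>C[C:2]#[C:9]O.N#[C:1][O:3]N`: C2 bears a methyl group and a cyano group, whose carbon is C1, and C9 bears a hydroxyl group and the oxygen O3, which carries an amino group. The class of this step gathers steps that start from one molecule, drawn from a public data set and recomputed at one level, in each of which, as here, a carbon-oxygen bond forms, a carbon-carbon bond breaks, a carbon-oxygen bond breaks and a carbon-carbon double bond becomes a triple bond. The sorting looks at the changing bonds and at which of them share an atom, at nothing beyond in the molecule; the members hold up to 10 non-hydrogen atoms.

The reactant `C/[C:2]([C:1]#N)=[C:9](\O)[O:3]N` is a single open-chain molecule, and all three species are drawn without formal charges. The four reacting atoms lie in a chain as drawn, running C1, C2, C9, O3, so the two ends of that chain are the cyano carbon and the oxygen on C9. The step joins those two ends: O3-C1 forms. C2-C1 breaks, which takes the cyano carbon off C2, and C9-O3 breaks, which takes the oxygen off C9. C9-C2 rises to a triple bond. At the saddle point C1, C2, C9 and O3 make up a ring of four atoms. One molecule gives two. In `C[C:2]#[C:9]O` the new feature is the carbon-carbon triple bond, with C2 now bearing the methyl group alone and C9 the hydroxyl group alone. In `N#[C:1][O:3]N` the new feature is the cyano group on O3, which now bears C1 and the amino group.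

In this class one molecule passes through the saddle point; level, geometries and harmonic frequencies: B3LYP-D3(BJ)/def2-SVP; an ideal gas, 298.15 K, 1 atm; barriers count from the minimum at the reactant end of the path. Three terms lead from the electronic barrier to the free energy of activation: zero-point energy, thermal enthalpy, and minus the temperature times the entropy, each as a change. This step's barrier: 97.9 kcal/mol in electronic energy, 94.6 kcal/mol in free energy; the correction is -3.3 kcal/mol. By itself the entropy term is -0.2 kcal/mol: on one molecule's way to the saddle point, translation and nearly all rotation stay as they were. In the 78 steps counted for this class the median correction is -3.0 kcal/mol, four in five from -4.5 kcal/mol to -2.0 kcal/mol; this step's correction lies inside that range. A margin of 1.5 kcal/mol around the electronic barrier less 3.0 kcal/mol took in at least four in five of these steps: keep it for a further step. The rule's answer for this step is 94.9 kcal/mol, the calculated barrier 94.6 kcal/mol; they part by 0.3 kcal/mol: inside the margin.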